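`FC(F)(F)[C:5]([CH:6]=[CH2:8])=[CH2:7].C[C:4]#[C:1]C#N>>C[C:4]1=[C:1](C#N)[CH2:7][C:5](C(F)(F)F)=[CH:6][CH2:8]1`

`F[C:5]([CH:6]=[CH2:8])=[CH2:7].C[C:4]#[C:1]C#N>>C[C:4]1=[C:1](C#N)[CH2:7][C:5](F)=[CH:6][CH2:8]1`

The two reactions drawn here belong to one class: read from left to right, each is a Diels-Alder reaction with an alkyne as the dienophile.

The single change between the two structures is the group on C5: the trifluoromethyl member carries a trifluoromethyl group at that position, and the fluoro member carries a fluorine atom. The rest of the drawing is shared. In each member the diene is a chain of four carbon atoms, C7, C5, C6 and C8, with the double bonds C5-C7 and C8-C6 and with the varied group as its sole substituent. The partner in both is one alkyne, whose triple bond C4-C1 has a methyl group on C4 and a cyano group on C1. Two bonds form, C8-C4 and C7-C1, and no bond is drawn as breaking. C5-C7 drops to a single bond, as does C8-C6; C6-C5 rises to a double bond, and C4-C1 goes from triple to double. The varied group stands on C5, an inner atom of the diene that forms neither new bond and is directly bonded to C7, which forms one. Each product is a six-membered carbon ring holding the double bonds C4-C1 and C6-C5, with methylene groups at C7 and C8; the methyl group stays on C4, the cyano group on C1 and the varied group on C5.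

The two barriers have the same kind of zero: the separated molecules; the kind of energy and the medium stay the same throughout: electronic energy, in the gas phase; which barrier is the lower is said only for gaps over 1.0 kcal/mol; the energies at both levels rest on the geometries optimised at B3LYP-D3(BJ)/def2-SVP.

At B3LYP/def2-SVP the calculation gives 25.2 kcal/mol for the trifluoromethyl member and 27.6 kcal/mol for the fluoro member; the gap is 2.4 kcal/mol, and the lower barrier is the trifluoromethyl member's.

At B3LYP-D3(BJ)/def2-SVP, the trifluoromethyl member has a barrier of 16.9 kcal/mol and the fluoro member one of 19.4 kcal/mol: the two lie 2.5 kcal/mol apart, and the trifluoromethyl member has the lower barrier.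

With the change of level the trifluoromethyl member's barrier moves by -8.3 kcal/mol and the fluoro member's by -8.2 kcal/mol: the gap (the fluoro member's barrier less the trifluoromethyl member's) goes from +2.4 kcal/mol to +2.5 kcal/mol and so moves by 0.1 kcal/mol.

Among 215 counted pairs that 239 reactions of the class form, a gap moves by 0.4 kcal/mol in the median where a barrier moves by 8.9 kcal/mol (sizes alone), and by 1.2 kcal/mol or less in eight pairs of ten; of the 133 pairs whose gap is called at B3LYP/def2-SVP, the order at B3LYP-D3(BJ)/def2-SVP is the same in 114, the reverse in none and too close to call in 19; the class's count takes in this pair too.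

Where a further pair of the class comes in, carry the gap over from B3LYP/def2-SVP to B3LYP-D3(BJ)/def2-SVP unchanged and allow 1.2 kcal/mol, which covers eight cases of ten; against a gap's 0.4 kcal/mol, a barrier's own median move is 8.9 kcal/mol: twice as much or more; none of these numbers says how accurate either level is.

This pair's own move of the gap, 0.1 kcal/mol, lies within the 1.2 kcal/mol that covers eight cases of ten; and the order stands: the lower barrier is the trifluoromethyl member's at B3LYP/def2-SVP and at B3LYP-D3(BJ)/def2-SVP.

How often such an estimate holds was counted on some computed cases of the class; for further cases it may hold less often.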